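I start with the reactant, `c1cncc([CH2:4]/[CH:2]=[CH:8]\[CH:6]=[CH2:7])c1`. C4 is a methylene carbon. It carries the pyridine ring on one side and C2 on the other, and it bears H4. The ring nitrogen is one atom removed from the ring carbon that holds C4. C2 is double-bonded to C8. C8 is joined to C6, and C6 is double-bonded to the methylene end, C7. So I have a diene chain with a ring at one end and a plain methylene at the other.

Now the change itself: `c1cncc([CH2:4]/[CH:2]=[CH:8]\[CH:6]=[CH2:7])c1>>c1cncc(/[CH:4]=[CH:2]\[CH:8]=[CH:6]/[CH3:7])c1`. I read it bond by bond. H4-C4 breaks. H4-C7 forms. C4-C2 rises to a double bond. C2-C8 drops to a single bond. C8-C6 rises to a double bond. C6-C7 drops to a single bond. One bond breaks and one forms. The hydrogen travels the length of the chain, and both double bonds shift along with it.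

Where is the fork? The list of bonds is common to both paths. What differs is the product. One path ends at `[CH3:7]/[CH:6]=[CH:8]\[CH:2]=[CH:4]/c1cccnc1`, the ZZ-alkenes. The other ends at `[CH3:7]/[CH:6]=[CH:8]\[CH:2]=[CH:4]\c1cccnc1`, the EZ-alkenes. I compare the two drawings. In the ZZ-alkenes product, the pyridine ring and C8 stand on one side of the C4-C2 double bond. In the EZ-alkenes product, they stand on opposite sides of it. The C8-C6 double bond is drawn alike in both. So the fork lies at C4, the carbon that holds the ring.

What would a forecaster make of this from the structures alone? The forecaster pictured the pyridine ring lying either outside or inside the cyclic array that carries the hydrogen across. It reasoned that the outside position would give the EZ-alkenes product, and that the inside position would give the ZZ-alkenes product. Inside, it supposed, the ring would collide with the hydrogen on C8 and would be pushed out of conjugation with C4, but it mistook the contact: that hydrogen points outward from the array, and an inside ring lies near the C7 end instead. The forecaster expected that the EZ-alkenes path would have the lower barrier. It also guessed a size for the gap from that same supposed contact.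

I need energies now. Energies are given in electronic energy at ωB97M-V/def2-TZVP//B3LYP-D3(BJ)/def2-SVP in the gas phase, unless something else is named, and a barrier is counted from the reactant at its lowest located minimum. On the order of the two barriers, the blind forecast that the EZ-alkenes path would have the lower barrier holds: the barrier in electronic energy above the reactant at its lowest located minimum at ωB97M-V/def2-TZVP//B3LYP-D3(BJ)/def2-SVP in the gas phase on the EZ-alkenes path, 35.6 kcal/mol, is lower than that on the ZZ-alkenes path, 38.0 kcal/mol. The blind forecast of 3.0 kcal/mol for the gap by which the EZ-alkenes path would lie below the other, both barriers taken in electronic energy above the reactant at its lowest located minimum at ωB97M-V/def2-TZVP//B3LYP-D3(BJ)/def2-SVP in the gas phase, came out 0.6 kcal/mol too large, which counts as a hit.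

I write the gap down on its own. The barrier in electronic energy above the reactant at its lowest located minimum at ωB97M-V/def2-TZVP//B3LYP-D3(BJ)/def2-SVP in the gas phase of the EZ-alkenes path lies 2.4 kcal/mol below that of the ZZ-alkenes path. The EZ-alkenes path is favoured over the ZZ-alkenes path, of the paths computed.

Next I set each product against the reactant. The reaction energy in electronic energy between the separate, relaxed molecules of the two sides at ωB97M-V/def2-TZVP//B3LYP-D3(BJ)/def2-SVP in the gas phase on the ZZ-alkenes path, -2.3 kcal/mol, is higher than that on the EZ-alkenes path, -4.6 kcal/mol.

Now the transition states. I want to know how far the hydrogen has travelled on each path. Bond orders are Wiberg bond orders in the IAO basis and charges are IAO charges, at B3LYP-D3(BJ)/def2-SVP. The transition state is central in both paths. At the ZZ-alkenes transition state, H4-C4 and H4-C7 are about equally far along. H4-C4 and H4-C7 are about equally far along at the EZ-alkenes transition state.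

Do the bond changes and charges at these two points set the paths apart? The two paths are about the same in the share of its change in bond order that H4-C7 has made, the share of its change in bond order that H4-C4 has made, the charge on H4, the charge on C4 and the charge on C7, all at the transition state.

I make one last check on the two barriers. The barrier in electronic energy above the reactant at its lowest located minimum at B3LYP-D3(BJ)/def2-SVP in the gas phase on the ZZ-alkenes path, 33.6 kcal/mol, is higher than that on the EZ-alkenes path, 31.2 kcal/mol.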